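On seeing `C[CH:3](C)[C:5](C)(C)[Se@:2](C)=[O:9]>>C[C:3](C)=[C:5](C)C.C[Se:2][OH:9]`, the forecaster pictured O9 reaching back to H3 on C3 while the C5-Se2 bond loosened. The electrons left behind should form the new double bond between C3 and C5.

As drawn, from left to right, this step is a selenoxide syn elimination.

What do the structures show at the reacting centre? C5 carries two methyl groups and Se2, while C3 carries two methyl groups and H3. Se2 also bears a methyl group and O9. On the product side, C3 and C5 are the double-bonded carbons of a tetrasubstituted alkene, and the former H3 sits on O9 in the selenium fragment, where Se2-O9 has dropped from a double to a single bond.

How high should the barrier be? The forecaster argued that a fully substituted C5 should make the C5-Se2 bond weak. It reasoned that the bond to large, polarisable selenium would be long and soft. The hydrogen on tertiary C3 would be the most hydridic kind available. The oxygen on selenium should be strongly basic toward that nearby hydrogen. The tetrasubstituted alkene should stabilise the developing double bond and make the step strongly downhill. The forecaster concluded that all of this should give a low barrier.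

What should the transition state look like? The forecaster inferred that a strongly exothermic step with a low barrier should have an early transition state. The geometry should still be reactant-like overall. H3-C3 should be only moderately stretched, and H3-O9 should still be somewhat long.

How long are the bonds to H3 in the calculation? The optimised structures have H3-C3 at 1.11 Å at the reactant end of the path and H3-C3 at 1.27 Å at the transition state. The forecast of 1.30 Å for H3-C3 came out 0.03 Å too long, which counts as a hit.

The bond taking up the hydrogen comes next, with H3-O9 at 1.36 Å and H3-O9 at 0.98 Å at the product end of the path. The blind forecast of 1.35 Å for H3-O9 at the transition state came out 0.01 Å too short, which counts as a hit.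

And what of the selenium side? Here the computed path has C5-Se2 at 2.07 Å at the reactant end of the path and C5-Se2 at 2.58 Å at the transition state. The same saddle point carries an angle H3-C3-C5-Se2 of 4° at the transition state.

How high is the climb? Unless something else is named, an energy here is an electronic energy at M06-2X/def2-TZVP on geometries from B3LYP-D3(BJ)/def2-SVP in the gas phase, and a barrier is counted from the minimum at the reactant end of the path. The step as a whole comes with a reaction energy in electronic energy between the minima at the two ends of the path at M06-2X/def2-TZVP//B3LYP-D3(BJ)/def2-SVP in the gas phase that comes to -10.6 kcal/mol. The transition state stands at a barrier of 23.1 kcal/mol in electronic energy above the minimum at the reactant end of the path at M06-2X/def2-TZVP//B3LYP-D3(BJ)/def2-SVP in the gas phase. The blind forecast of 18.0 kcal/mol for the barrier in electronic energy above the minimum at the reactant end of the path at M06-2X/def2-TZVP//B3LYP-D3(BJ)/def2-SVP in the gas phase came out 5.1 kcal/mol too low.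

Where does the charge sit along the way? Charges are IAO charges and bond orders are Wiberg bond orders in the IAO basis, at B3LYP-D3(BJ)/def2-SVP. Selenium carries a charge of 1.03 e on Se2 at the reactant end of the path and a charge of 0.66 e on Se2 at the transition state. Its oxygen has a charge of -0.87 e on O9 at the reactant end of the path and a charge of -0.73 e on O9 at the transition state. The migrating hydrogen shows a charge of 0.14 e on H3 at the reactant end of the path and a charge of 0.22 e on H3 at the transition state.

How far have the changing bonds come at the saddle point? The calculation has a bond order of 0.54 for H3-C3, a bond order of 0.35 for H3-O9 and a bond order of 0.39 for C5-Se2. Between the two carbons there stands a bond order of 1.24 for C3-C5. H3-C3 stands at 42% of its change in bond order, and H3-O9 stands at 40% of its change in bond order. C5-Se2 stands at 50% of its change in bond order. The three forming and breaking bonds have made 44% of their change in bond order on average.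

What is the shape of the path? The path runs in one stage, and along the path H3-C3 and H3-O9 change together. At the transition state, H3-C3 and H3-O9 are about equally far along. The blind forecast that the transition state would be early does not hold: this is a central transition state.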